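`O=[N+]([O-])/[CH:7]=[CH:4]/[CH:5]=[CH2:1].O=C/[CH:9]=[CH:2]/C(F)(F)F`

Let us read the drawings, and let us begin with the atoms that will react. Every member uses the same dienophile, `O=C/[CH:9]=[CH:2]/C(F)(F)F`: C9 carries the aldehyde group, and C2 carries the trifluoromethyl group. The diene is a chain of four carbons, C1, C5, C4 and C7, with a methylene end at C1 and the varied group on C7. You have four dienes: the nitro member `[CH2:1]=[CH:5]/[CH:4]=[CH:7]/[N+](=O)[O-]`, the methoxy member `C=C/C=C/OC`, the methyl member `C=C/C=C/C` and the methylthio member `C=C/C=C/SC`.

What has to happen? Two bonds form, C1-C9 and C7-C2, and the reacting atoms make a ring of six atoms. C5-C4 rises to a double bond, and C1-C5, C4-C7 and C9-C2 drop to single bonds. Written out for the nitro member, the change is `O=[N+]([O-])/[CH:7]=[CH:4]/[CH:5]=[CH2:1].O=C/[CH:9]=[CH:2]/C(F)(F)F>>O=C[C@@H:9]1[CH2:1][CH:5]=[CH:4][C@H:7]([N+](=O)[O-])[C@H:2]1C(F)(F)F`.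

Where do the members differ? Right on a reacting atom, C7. You can sort them by the atom attached there: oxygen in the methoxy member and sulfur in the methylthio member, each with a methyl group behind it; a formally positive nitrogen in the nitro member; a plain carbon in the methyl member.

What would you forecast from the drawings alone? The forecaster reasoned that the barrier would depend on how high the filled frontier orbital of the diene sits. It expected that a group giving electrons would raise that orbital and lower the barrier. An accepting group should do the opposite. The forecaster reasoned that the sulfur lone pair would lift the orbital more than the oxygen lone pair. It argued that the electronegative oxygen would temper the methoxy group. The methyl group should be a mild donor and give a barrier above both of those. The forecaster expected that the nitro group would make a mismatched pair with the dienophile and give the highest barrier. The expected order of rising barriers would therefore be methylthio, methoxy, methyl, nitro.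

Now to the calculation. Barriers are counted from the separated molecules; unless something else is named they are given in electronic energy, in the gas phase, at ωB97M-V/def2-TZVP//B3LYP-D3(BJ)/def2-SVP. The blind forecast that the barriers would rise in the order the methylthio member, the methoxy member, the methyl member and the nitro member holds as far as the calculation tells them apart: in rising order of the barrier in electronic energy above the separated molecules at ωB97M-V/def2-TZVP//B3LYP-D3(BJ)/def2-SVP in the gas phase: the methylthio member, 14.7 kcal/mol, and the methyl member, 15.1 kcal/mol, and the methoxy member, 15.3 kcal/mol, about the same; the nitro member, 17.3 kcal/mol. The series spans a range of 2.6 kcal/mol between the lowest and the highest value of the barrier in electronic energy above the separated molecules at ωB97M-V/def2-TZVP//B3LYP-D3(BJ)/def2-SVP in the gas phase in the series.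

Which other quantity changes from member to member? Take the reaction energy. In rising order of the reaction energy in electronic energy between the separate, relaxed molecules of the two sides at ωB97M-V/def2-TZVP//B3LYP-D3(BJ)/def2-SVP in the gas phase: the nitro member, -47.1 kcal/mol, and the methyl member, -46.6 kcal/mol, about the same; the methylthio member, -44.8 kcal/mol; the methoxy member, -43.3 kcal/mol.

Now go to the saddle point itself. By bond order is meant the Wiberg bond order in the IAO basis, by charge the IAO charge, at B3LYP-D3(BJ)/def2-SVP. The transition state is early in all four members. How far apart are C1 and C9 there? In rising order of the length of C1-C9 at the transition state: the methoxy member, 2.22 Å, and the methylthio member, 2.24 Å, about the same; the methyl member, 2.34 Å, and the nitro member, 2.36 Å, about the same.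

Next, compare the two new bonds inside a single member. For the nitro diene, C7-C2 at the transition state of the nitro member, 2.18 Å, is shorter than C1-C9, 2.36 Å. For the methyl diene, C1-C9 at the transition state of the methyl member, 2.34 Å, is longer than C7-C2, 2.21 Å. C1-C9 at the transition state of the methylthio member, 2.24 Å, and C7-C2, 2.24 Å, are about the same. C1-C9 at the transition state of the methoxy member, 2.22 Å, and C7-C2, 2.24 Å, are about the same, and at the transition state of the methoxy member, C7-C2 and C1-C9 are about equally far along.

And the charge on the atom that carries the varied group? In rising order of the charge on C7 at the transition state: the methylthio member, -0.22 e; the methyl member, -0.08 e, and the nitro member, -0.08 e, about the same; the methoxy member, 0.10 e. Across the new bond from C7 stands C2, and there the calculation has -0.16 e on C2 at the transition state of the nitro member and -0.19 e on C2 at the transition state of the methyl member. The same atom carries -0.20 e on C2 at the transition state of the methylthio member and -0.22 e on C2 at the transition state of the methoxy member.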